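Two bonds have to be made in `[CH:1]#[N+:5][NH-:7].C/[CH:3]=[CH:4]/C>>C[C@@H:3]1[CH:1]=[N:5][NH:7][C@H:4]1C`: C1-C3 and N7-C4. Nothing is drawn as breaking outright. C1-N5 drops to a double bond, C3-C4 drops to a single bond, and each of these pairs of atoms stays joined in the product. N5-N7 is drawn single on both sides of the arrow.

What does each reactant bring? `[CH:1]#[N+:5][NH-:7]` is a chain of three heavy atoms, C1, N5 and N7. C1 carries one hydrogen and is triply bonded to N5. N5 bears the formal positive charge, and N7, which also carries one hydrogen, bears the formal negative charge. The two ends of the chain are C1 and N7, and each takes one new bond. `C/[CH:3]=[CH:4]/C` brings the carbon-carbon double bond C3-C4, with one methyl group on each carbon, drawn trans.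

Which end goes to which carbon? As labelled, C1 meets C3 and N7 meets C4. Each alkene carbon carries one hydrogen and one methyl group, so swapping the two ends gives the same constitution.

What does the product look like? `C[C@@H:3]1[CH:1]=[N:5][NH:7][C@H:4]1C` is a ring of five atoms as drawn: C1, N5, N7, C4 and C3, closed by the two new bonds. C1-N5 is now the double bond of the ring. C3 and C4 are saturated, each with its methyl group, and each is a stereocentre. The formal charges of the chain are gone. No hydrogen changes place: the one on C1 and the one on N7 stand on the same atoms in the product.

How many steps lie between? The reaction is one step with one saddle point, and C1-C3 and N7-C4 form in the same step. At that saddle point the reacting atoms form a ring of five atoms.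

No structure was relaxed in a solvent: each number there rests on single points at the gas-phase geometries and is set against the gas phase; energies are electronic, at B3LYP-D3(BJ)/def2-SVP, the barrier counted from the complex of the two partners; 0.5 kcal/mol or less counts as about the same.

The calculation gives the step a barrier of 12.0 kcal/mol in the gas phase.

In the conductor-like model acetonitrile raises the barrier by 1.5 kcal/mol and toluene raises it by 0.8 kcal/mol.

In SMD acetonitrile raises the barrier by 0.9 kcal/mol and toluene raises it by 0.4 kcal/mol: the second counts as about the same as in the gas phase.

The two continuum models part most for acetonitrile: SMD gives a barrier 0.6 kcal/mol lower than the conductor-like model.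

The charges are IAO charges.

The labelled atoms are C1, N5 and N7 of the three-atom chain and C3 and C4 of the double bond; at them C1-C3 and N7-C4 form, C1-N5 drops to a double bond and C3-C4 drops to a single bond.

At the transition state the labelled atoms bear 0.23 e less charge, signs aside, than at the reactant end of the path.

Of every 100 steps computed alike whose labelled atoms bear over 0.10 e less charge, signs aside, at the transition state, acetonitrile in the conductor-like model lowers the barrier in 31, leaves it about the same in 35 and raises it in 34: this step is one of the 34 with the higher barrier; in SMD acetonitrile raises this step's barrier.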